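Which bonds change in `CC(=O)O[C:8](=[CH2:5])[CH2:3][Se@@:7](C)=[O:2]>>CC(=O)O[C:8]([CH2:5][O:2][Se:7]C)=[CH2:3]`, and how high is the barrier for that step?

Start with the two bonds that are made and broken: C5-O2 forms and C3-Se7 breaks. As drawn, from left to right, this step is a [2,3]-sigmatropic rearrangement of an allylic sulfoxide or selenoxide (the Mislow-Evans type).

Now take the reactant atom by atom. Its three-carbon chain runs C5, C8, C3. C5 is a terminal methylene, joined by a double bond to C8. C8 is the central carbon of the chain and bears an acetoxy group through the ester oxygen. C3 is a methylene that links the chain to Se7. The selenium atom Se7 has three drawn neighbours, C3, a methyl group and O2, and it is drawn with a defined configuration. O2 is bonded to Se7 alone, by a double bond as drawn.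

The two atoms that meet are O2 and C5, the end of the chain that is remote from selenium. Three further bonds change their order in the same step: C5-C8 drops to a single bond, C8-C3 rises to a double bond, and Se7-O2 drops to a single bond. At the saddle point the reacting atoms C5, C8, C3, Se7 and O2 form a ring of five atoms. The ester group and the methyl group on selenium stand outside that ring, and no atom enters or leaves the molecule.

In the product the new link is C5-O2: C5 is now a methylene bearing O2, which still bears Se7, and C3 is now the terminal methylene of the double bond to C8. Se7 carries no drawn configuration there.

Barriers from the reactant at its lowest located minimum, in electronic energy, in the gas phase, on geometries optimised at B3LYP-D3(BJ)/def2-SVP. This step's barrier reads 11.7 kcal/mol at B3LYP-D3(BJ)/def2-SVP and 20.4 kcal/mol at ωB97M-V/def2-TZVP, a move by +8.7 kcal/mol. Over 63 steps of the class, computed alike, that change has a median of +12.1 kcal/mol; its middle eight tenths run from +7.2 kcal/mol to +13.2 kcal/mol: this step lies inside that span. In eight of ten or more of these steps the class's median, added to the barrier at B3LYP-D3(BJ)/def2-SVP, gave the barrier at ωB97M-V/def2-TZVP to within 4.9 kcal/mol: on a next step of the class computed alike allow for that much. For this step the sum is 23.8 kcal/mol and the barrier at ωB97M-V/def2-TZVP 20.4 kcal/mol: 3.4 kcal/mol apart, within the allowance; taken as it is, the barrier at B3LYP-D3(BJ)/def2-SVP misses that at ωB97M-V/def2-TZVP by 8.7 kcal/mol; this step is one of the 63 steps counted.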